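On seeing `CC[N+:8](=[CH2:7])[O-:1].O=[N+]([O-])/[CH:9]=[CH:3]/C(F)(F)F>>CC[N:8]1[CH2:7][C@H:3](C(F)(F)F)[C@@H:9]([N+](=O)[O-])[O:1]1` the forecaster reasoned that the alkene should be strongly short of electrons at both ends. The step drawn here, read from left to right, is a 1,3-dipolar cycloaddition of a nitrone to an alkene. Partner A is `[CH2:7]=[N+:8]([O-:1])CC`, which bears O1, C7 and N8, and partner B is `O=[N+]([O-])/[CH:9]=[CH:3]/C(F)(F)F`, which bears C3 and C9.

Read the drawing the way you would read any scheme on a whiteboard. In partner A, N8 carries the ethyl group and the formal positive charge, with a double bond to the methylene carbon C7 and a single bond to the formally negative oxygen O1. In partner B, C9 carries the nitro group, C3 carries the trifluoromethyl group, and the two carbons share the double bond. Which end meets which is what a synthetic chemist looks for in a drawing like this. Here C7 meets C3 and O1 meets C9. Two new bonds form, C7-C3 and O1-C9. The ring that closes holds five atoms: O1, N8, C7, C3 and C9. C7-N8 drops to a single bond, and so does C3-C9. The nitro group ends up on the ring carbon joined to O1, and the trifluoromethyl group ends up on the ring carbon joined to C7.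

The forecaster reasoned that the main push should come from the filled orbital of partner A into the empty orbital of partner B. It expected that empty orbital to be largest on C3 beta to the nitro group. It expected the filled orbital of partner A to be largest on O1. It judged this a mismatch with the bonds as drawn. The forecaster concluded that C7-C3 should be the bond favoured electronically and should be well along at the saddle point. It reasoned that O1-C9 should trail and stay long at the nitro-bearing carbon. It guessed one length for each, with O1-C9 the longer of the two. The forecaster thought that the nitro group and the further pull of the trifluoromethyl group should hold the barrier down. The forecaster concluded that the transition state should be early since the forming bonds would still be long and the product would need much further shortening.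

What does the saddle point look like? The optimised structure has a single imaginary frequency of 336i cm-1. On the carbon side the calculation places C7-C3 at 2.07 Å at the transition state. The forecast of 2.15 Å for C7-C3 is 0.08 Å longer than the calculated value and counts as a hit. On the oxygen side the geometry has O1-C9 at 2.17 Å. The forecast of 2.45 Å for O1-C9 is 0.28 Å longer than the calculated value. For scale, the finished ring has C7-C3 at 1.54 Å at the product end of the path and O1-C9 at 1.39 Å.

For how far each bond has come, one more gauge is needed: by bond order is meant the Wiberg bond order in the IAO basis, by charge the IAO charge, at B3LYP-D3(BJ)/def2-SVP. The two new bonds stand with C7-C3 with a bond order of 0.46 at the transition state and O1-C9 with a bond order of 0.30. Within the partners, the saddle point has C7-N8 with a bond order of 1.33, C3-C9 with a bond order of 1.42 and N8-O1 with a bond order of 1.31. Put as progress, C7-C3 has made 45% of its change in bond order, and O1-C9 has made 26% of its change in bond order. On average the two forming bonds stand at 35% of their change in bond order. Along the path O1-C9 lags behind C7-C3. Now the motion across the saddle point. C7-C3 makes up 80% of the stretching of the two forming bonds in the imaginary mode, and O1-C9 makes up 20% of the stretching of the two forming bonds in the imaginary mode. Along the path the bonds change in one stage. Where on the path does the saddle point sit? The blind forecast that the transition state would be early holds: the saddle point is early.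

Next the electrons. For the separate molecules, the calculation sets the HOMO of partner A at -6.1 eV at B3LYP-D3(BJ)/def2-SVP and the LUMO of partner A at -0.7 eV at B3LYP-D3(BJ)/def2-SVP. Beside these stand the HOMO of partner B at -8.7 eV at B3LYP-D3(BJ)/def2-SVP and the LUMO of partner B at -3.3 eV at B3LYP-D3(BJ)/def2-SVP. The gap from the HOMO of partner B to the LUMO of partner A at B3LYP-D3(BJ)/def2-SVP, 8.0 eV, is larger than the gap from the HOMO of partner A to the LUMO of partner B at B3LYP-D3(BJ)/def2-SVP, 2.8 eV. At the saddle point, partner A has given up 0.19 e of charge at the transition state, and partner B has taken up 0.19 e of charge at the transition state.

Last comes the energy side of the step. For this, unless something else is named, an energy here is an electronic energy at ωB97M-V/def2-TZVP on geometries from B3LYP-D3(BJ)/def2-SVP in the gas phase and a barrier is counted from the separated molecules. Getting the first molecule into shape takes 14.1 kcal/mol of electronic energy to distort partner A into its transition-state shape at B3LYP-D3(BJ)/def2-SVP in the gas phase. The other molecule needs 11.9 kcal/mol of electronic energy to distort partner B into its transition-state shape at B3LYP-D3(BJ)/def2-SVP in the gas phase. Next comes an electronic interaction energy of -31.3 kcal/mol between the two distorted partners at the transition state at B3LYP-D3(BJ)/def2-SVP in the gas phase. Across the whole step the calculation arrives at a reaction energy of -41.3 kcal/mol at ωB97M-V/def2-TZVP//B3LYP-D3(BJ)/def2-SVP in the gas phase, in electronic energy, between the separate, relaxed molecules of the two sides. For the climb, a second method gives a barrier of 4.6 kcal/mol at ωB97X-D/def2-TZVP//B3LYP-D3(BJ)/def2-SVP in the gas phase, in electronic energy, above the separated molecules. The reference climb is a barrier of 2.3 kcal/mol at ωB97M-V/def2-TZVP//B3LYP-D3(BJ)/def2-SVP in the gas phase, in electronic energy, above the separated molecules. The blind forecast of 12.0 kcal/mol for the barrier in electronic energy above the separated molecules at ωB97M-V/def2-TZVP//B3LYP-D3(BJ)/def2-SVP in the gas phase lies 9.7 kcal/mol over the calculated value.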